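`CC(=O)O[C:7]([CH:9]=[CH2:5])=[CH2:8].O=C[C:6](F)=[CH2:4]`

The dienophile `[CH2:4]=[C:6](F)C=O` bears a fluorine atom and a formyl group on C6, while its other alkene carbon, C4, is an unsubstituted methylene end. The partner in every member is a diene whose outer carbons are C5 and C8 and whose inner carbons are C9 and C7; C7 carries the group that varies, and C9 carries only hydrogen. The acetoxy member shows the whole change: `CC(=O)O[C:7]([CH:9]=[CH2:5])=[CH2:8].O=C[C:6](F)=[CH2:4]>>CC(=O)O[C:7]1=[CH:9][CH2:5][C@:6](F)(C=O)[CH2:4][CH2:8]1`. Two bonds form, C5-C6 and C8-C4, and a six-membered ring closes. C6-C4 drops to a single bond, as do C5-C9 and C7-C8, and C9-C7 rises to a double bond. C7 is bonded directly to C8, one of the atoms that takes up a new bond, and in the product ring it stands opposite C6.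

The members can be grouped by the atom bound to C7. In the acetoxy diene `C=CC(=C)OC(C)=O` it is an oxygen, and in the methylsulfonyl diene `C=CC(=C)S(C)(=O)=O` it is a sulfur. The other four attach through carbon: the trifluoromethyl diene `C=CC(=C)C(F)(F)F` has a carbon bearing three fluorines, the cyclopropyl diene `C=CC(=C)C1CC1` a carbon of a three-membered ring, and the methyl diene `C=CC(=C)C` and the ethyl diene `C=CC(=C)CC` plain saturated carbons.

The forecaster judged the dienophile to be strongly electron-poor, and it reasoned that the barrier would depend mainly on how electron-rich the diene was. The cyclopropyl member was expected to have the lowest barrier, with its bent bonds donating into the diene. The acetoxy member should come second, with oxygen lone pairs donating despite some drain into the ester carbonyl. Ethyl and methyl were thought to be weak donors, and ethyl was expected to sit just below methyl. The trifluoromethyl group should withdraw by induction and place its member above the alkyl cases. The methylsulfonyl group should withdraw by induction and by conjugation, and its member was expected to have the highest barrier of all.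

A barrier needs a reference: the level is ωB97M-V/def2-TZVP//B3LYP-D3(BJ)/def2-SVP in the gas phase, the energies are given in electronic energy and a barrier is counted from the separated molecules, unless something else is named. The blind forecast that the barriers would rise in the order the cyclopropyl member, the acetoxy member, the ethyl member, the methyl member, the trifluoromethyl member and the methylsulfonyl member does not hold: in rising order of the barrier in electronic energy above the separated molecules at ωB97M-V/def2-TZVP//B3LYP-D3(BJ)/def2-SVP in the gas phase: the methylsulfonyl member, 13.8 kcal/mol; the cyclopropyl member, 14.9 kcal/mol; the ethyl member, 16.1 kcal/mol, and the trifluoromethyl member, 16.3 kcal/mol, and the acetoxy member, 16.4 kcal/mol, and the methyl member, 17.0 kcal/mol, about the same. The series spans a range of 3.2 kcal/mol between the lowest and the highest value of the barrier in electronic energy above the separated molecules at ωB97M-V/def2-TZVP//B3LYP-D3(BJ)/def2-SVP in the gas phase in the series.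

How far have the two forming bonds come at the saddle point? By bond order is meant the Wiberg bond order in the IAO basis, at B3LYP-D3(BJ)/def2-SVP. Counted that way, the two forming bonds have made 33% of their change in bond order on average at the transition state of the acetoxy member, and the two forming bonds have made 32% of their change in bond order on average at the transition state of the methylsulfonyl member. The transition state is early in all six members. The evenness of the two bonds comes out as a synchronicity of 0.46 at the transition state of the acetoxy member and a synchronicity of 0.60 at the transition state of the trifluoromethyl member. Between the two forming bonds, at the transition state of the acetoxy member, C5-C6 is less advanced than C8-C4, and at the transition state of the trifluoromethyl member, C5-C6 is less advanced than C8-C4.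

The geometries give the same question in distances. The oxygen-bound and sulfur-bound groups give C5-C6 at 2.74 Å and C8-C4 at 1.98 Å at the transition state of the acetoxy member and C5-C6 at 2.69 Å and C8-C4 at 2.00 Å at the transition state of the methylsulfonyl member. Two of the carbon-bound groups give C5-C6 at 2.60 Å and C8-C4 at 2.06 Å at the transition state of the trifluoromethyl member and C5-C6 at 2.65 Å and C8-C4 at 2.04 Å at the transition state of the cyclopropyl member. The remaining two give C5-C6 at 2.63 Å and C8-C4 at 2.02 Å at the transition state of the methyl member and C5-C6 at 2.58 Å and C8-C4 at 2.06 Å at the transition state of the ethyl member. Does the C5-C6 distance at the transition state go along with the barrier? Among the six members, in six of the eight pairs that differ in both, the lower barrier in electronic energy above the separated molecules at ωB97M-V/def2-TZVP//B3LYP-D3(BJ)/def2-SVP in the gas phase goes with the longer C5-C6 distance at the transition state, in the other two with the shorter; in one further pair the barrier differs though that distance does not.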